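What does the path look like for this step, `CO[C:5](=O)[C@:2]1(C)[CH:4]=[CH:1][CH:8]=[C:3]1C(F)F>>CO[C:5](=O)[C@H:4]1[C:2](C)=[C:3](C(F)F)[CH:8]=[CH:1]1`?

Start with the groups as drawn. C2 is a ring carbon that carries a methyl group and the ester group, and the carbon of that ester is C5. One ring neighbour of C2 is C3, which bears the difluoromethyl group. The other is C4, which bears a hydrogen. The ring holds five carbons. In the reactant its double bonds lie between C4 and C1 and between C8 and C3. Comparing the two drawings, the C5-C4 bond forms and the C5-C2 bond breaks. C2-C3 rises to a double bond and C1-C8 rises to a double bond, while C4-C1 drops to a single bond and C8-C3 drops to a single bond. In the drawn product C4 carries both the hydrogen and the ester group.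

The step drawn here, read from left to right, is a [1,5]-sigmatropic shift of an acyl group around a cyclopentadiene ring.

From these structures one would expect a shift easier than that of a plain alkyl group. The forecaster reasoned that the ester carbon could use its carbonyl pi system to bridge C2 and C4 in the transition state. It argued that this carbon would accept electron density from the diene while half bonded to both ring carbons. The barrier should therefore lie below that of a hydrogen or methyl shift. The forecaster argued that the shift would be a single pericyclic event through a bridged structure. So the breaking of C5-C2 and the making of C5-C4 should go in concert, with neither ahead of the other. The path should then run in one continuous stage. The forecaster judged that the bridged geometry would be symmetric in character and that the transition state would be central.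

Now to the calculation. Energies are given in electronic energy at B3LYP-D3(BJ)/def2-SVP in the gas phase, unless something else is named, and a barrier is counted from the minimum at the reactant end of the path. The bond orders are of Wiberg's kind, in the IAO basis.

Where does the transition state lie? The transition state comes at 47% of the stretch of the path in which the bonds change. The blind forecast that the transition state would be central holds: judged by how far the bond changes have come at the transition state, 51% on average (under 40% early, over 60% late), the transition state is central; the per cent of the stretch says where it lies on the way, which is another measure.

For the two bonds at C5, C5-C4 is half changed at 50% of the stretch of the path in which the bonds change, and C5-C2 is half changed at 45% of that stretch. Concerning the sequence, the blind forecast that the two bonds would change together along the path is left without a verdict here. For the shape of the path, the forecast that the path would run in one stage holds: along the path the bonds change in one stage.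

How high is the barrier for C5 to move from C2 to C4? The calculation gives a 29.0 kcal/mol barrier in electronic energy above the minimum at the reactant end of the path at ωB97M-V/def2-TZVP//B3LYP-D3(BJ)/def2-SVP in the gas phase, beside a 28.1 kcal/mol barrier in electronic energy above the minimum at the reactant end of the path at B3LYP-D3(BJ)/def2-SVP in the gas phase. The blind forecast of 27.0 kcal/mol for the barrier in electronic energy above the minimum at the reactant end of the path at B3LYP-D3(BJ)/def2-SVP in the gas phase lies 1.1 kcal/mol under the calculated value and counts as a hit.

Look now at the C5-C4 and C5-C2 bonds: 47% into the stretch of the path in which the bonds change, the electronic energy at B3LYP-D3(BJ)/def2-SVP in the gas phase stands at 28.1 kcal/mol above the minimum at the reactant end of the path; C5-C4 is 1.90 Å long (bond order 0.43), C5-C2 is 1.92 Å long (0.41). Staying with the same two bonds, C5-C4 and C5-C2, 98% into that stretch the energy stands at 7.9 kcal/mol; C5-C4 is 1.56 Å long (bond order 0.87), C5-C2 is 2.29 Å long (0.05).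

The point at 98% of that stretch is not the path's end: its energy stands 8.6 kcal/mol above the minimum at the product end of the path. The step has a -0.7 kcal/mol reaction energy in electronic energy between the minima at the two ends of the path at B3LYP-D3(BJ)/def2-SVP in the gas phase.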